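Faced with `C[CH-:1][NH+:9]=[CH2:6].C[C@:4]1(N)O[CH2:5]1>>C[CH:1]1[NH:9][CH2:6][CH2:5]O[C:4]1(C)N`, a forecaster's opening thought would be of a formal cycloaddition across a carbon-carbon bond of the three-membered ring. Partner A is `[CH2:6]=[NH+:9][CH-:1]C`, which bears C1, C6 and N9, and partner B is `C[C@@:4]1(N)[CH2:5]O1`, which bears C4 and C5. As drawn, partner A has a formal negative charge on C1 and a formal positive charge on N9, which is doubly bonded to C6. Partner B is a three-membered ring of C4, C5 and oxygen, and C4 also bears an amino group and a methyl group. C4-C1 and C5-C6 form, C4-C5 breaks, and the product has a six-membered ring of C1, N9, C6, C5, oxygen and C4.

The forecaster reasoned that C1 would attack C4 and that C6 would capture the departing C5. The forecaster argued that the nitrogen lone pair and the methyl group on C4 would ease the positive character building there as C4-C5 stretched. Displacement at a carbon so substituted should still be intrinsically costly. The forecaster judged cleavage of the carbon-carbon bond in the ring to be far less favorable than the usual carbon-oxygen cleavage, since C5 would be a poorly stabilized carbanion until its new bond had advanced. A strong bond would have to break with little electronic help at the leaving carbon, so the forecaster expected a barrier above that of a normal dipolar cycloaddition. The forecaster pictured C4-C5 as stretched and C5-C6 as still long at the transition state. The forecaster concluded from bond changes lying roughly midway that the transition state would be central.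

Turning to the calculation, the path runs in one stage, and its saddle point has a single imaginary frequency of 592i cm-1. What follows is electronic energy at ωB97M-V/def2-TZVP on geometries from B3LYP-D3(BJ)/def2-SVP in the gas phase wherever nothing else is named, with each barrier counted from the complex of the two partners. Between the two ends, the path has a reaction energy of -67.4 kcal/mol in electronic energy between the minima at the two ends of the path at ωB97M-V/def2-TZVP//B3LYP-D3(BJ)/def2-SVP in the gas phase. The climb to the saddle point comes out as a 50.3 kcal/mol barrier in electronic energy above the complex of the two partners at ωB97M-V/def2-TZVP//B3LYP-D3(BJ)/def2-SVP in the gas phase. The blind forecast of 42.0 kcal/mol for the barrier in electronic energy above the complex of the two partners at ωB97M-V/def2-TZVP//B3LYP-D3(BJ)/def2-SVP in the gas phase came out 8.3 kcal/mol too low.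

The geometry comes next, beginning with the ring bond that breaks. The optimised structures have C4-C5 at 1.46 Å at the reactant end of the path and C4-C5 at 1.83 Å at the transition state. The forecast of 2.10 Å for C4-C5 came out 0.27 Å too long. The new bond to the former iminium carbon appears with C5-C6 at 1.52 Å at the product end of the path and C5-C6 at 2.22 Å at the transition state. The forecast of 2.25 Å for C5-C6 came out 0.03 Å too long, which counts as a hit. The other new bond has C4-C1 at 2.52 Å and C4-C1 at 1.55 Å at the product end of the path.

Electron flow between the partners can now be read off the saddle point. Charges are IAO charges and bond orders are Wiberg bond orders in the IAO basis, at B3LYP-D3(BJ)/def2-SVP. Partner A has given up 0.15 e of charge at the transition state, and partner B has taken up 0.15 e of charge at the transition state. The frontier orbitals of the separate partners sit beside this: the gap from the HOMO of partner A to the LUMO of partner B at B3LYP-D3(BJ)/def2-SVP, 5.4 eV, is smaller than the gap from the HOMO of partner B to the LUMO of partner A at B3LYP-D3(BJ)/def2-SVP, 6.9 eV.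

How far have the bonds come? The saddle point carries a C4-C1 bond order of 0.27 at the transition state, a C5-C6 bond order of 0.38 and a C4-C5 bond order of 0.55. The two bonds at N9 show a C1-N9 bond order of 1.31 and a C6-N9 bond order of 1.27. C4-C1 has covered 28% of the way to its product bond order, C5-C6 has covered 38% of the way to its product bond order, and C4-C5 has covered 43% of the way to its product bond order. On average the three forming and breaking bonds stand at 36% of their change in bond order. The blind forecast that the transition state would be central does not hold: the saddle point is early.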